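`FC(F)(F)c1ccc(/[CH:5]=[CH:4]/[CH2:7][SiH3:1])cc1>>FC(F)(F)c1ccc([C@@H:5]([CH:4]=[CH2:7])[SiH3:1])cc1`

`O=[N+]([O-])/[CH:5]=[CH:4]/[CH2:7][SiH3:1]>>O=[N+]([O-])[C@H:5]([CH:4]=[CH2:7])[SiH3:1]`

One class holds both reactions shown: taken from left to right as drawn, either one is a 1,3-silyl shift of an allylsilane.

Same in both: a silyl group, Si1, on a three-carbon chain running C7, C4, C5, and the same bond changes. Left-hand side of each reaction: Si1 sits on C7, a methylene carbon, and C7 is joined to C4, with the double bond between C4 and C5. Right-hand side: Si1 sits on C5, and C7 is a terminal methylene end. The right-hand side has the Si1-C5 bond, which forms, and has lost the Si1-C7 bond, which breaks. C4-C5 drops to a single bond and C7-C4 rises to a double bond. The one group that differs is the one on C5. In the 4-(trifluoromethyl)phenyl member it is a benzene ring, bonded through a ring carbon, with the trifluoromethyl group on the ring carbon opposite, away from the atoms whose bonds change. In the nitro member it is a nitro group, bonded through its nitrogen. On both sides of both reactions this group sits right on C5, an atom whose bonds change: an alkene carbon next to C4 on the left-hand side, the carbon carrying Si1 on the right-hand side.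

Which member has the lower, that is the more negative, reaction energy is said only for differences above 1.0 kcal/mol; in the solvent model no structure is relaxed again: reactants and products stand as optimised in the gas phase; what is compared throughout is the electronic reaction energy at B3LYP-D3(BJ)/def2-SVP; a reaction energy is, for both members, the difference between the reactant and the product, each at its lowest located minimum, left-hand side subtracted from right-hand side.

In the gas phase the 4-(trifluoromethyl)phenyl member shows a reaction energy of 6.5 kcal/mol, the nitro member one of 4.2 kcal/mol: a difference of 2.3 kcal/mol, and the nitro member lies lower.

The 4-(trifluoromethyl)phenyl member has a reaction energy of 6.6 kcal/mol in a conductor-like polarizable continuum model of acetonitrile, the nitro member one of 5.7 kcal/mol: too close to call, the difference being 0.9 kcal/mol.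

The nitro member's reaction energy less the 4-(trifluoromethyl)phenyl member's equals the energy of an exchange on paper, in which the nitro member's reaction runs forwards and the 4-(trifluoromethyl)phenyl member's backwards.

Putting the conductor-like model of acetonitrile in place of the gas phase shifts the 4-(trifluoromethyl)phenyl member's reaction energy by +0.1 kcal/mol and the nitro member's by +1.5 kcal/mol; the difference reads -2.3 kcal/mol in the gas phase and -0.9 kcal/mol in the conductor-like model of acetonitrile and so changes by 1.4 kcal/mol.

Within the class (241 counted pairs from 183 reactions), signs aside, the median is 0.1 kcal/mol for a reaction energy's shift and 0.2 kcal/mol for a difference's change, and 0.5 kcal/mol bounds the change in eight pairs out of ten; 133 pairs can be ranked in the gas phase, and in the conductor-like model of acetonitrile the ranking is unchanged in 122, reversed in none and lost, as too close, in 11; this pair was itself counted.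

On a further pair from this class, the difference in the conductor-like model of acetonitrile can be put equal to the one in the gas phase, a rule that is off by 0.5 kcal/mol or less eight times out of ten; in 122 of the 133 ranked pairs the lower member stays the same; in this class one reaction energy alone shifts no more than a difference changes: 0.1 kcal/mol against 0.2 kcal/mol in the median; whether the continuum model is right in itself, these counts do not say.

Held against that rule, this pair's difference changes by 1.4 kcal/mol, outside the rule's 0.5 kcal/mol; in the gas phase the lower reaction energy belongs to the nitro member; in the conductor-like model of acetonitrile the call is too close.

How often such an estimate holds was counted on some computed cases of the class; for further cases it may hold less often.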